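How far along its path does the saddle point of this step lie, how does that go with the reaction energy inside its class and from class to class, and does this step go with its class?

Begin at the reactant end of the path, before any bond has started to change. The reaction as drawn is `O=[S:7]1CCCC1.Clc1ccc([C:1](=[O:3])[O:6][OH:2])cc1>>O=[S:7]1(=[O:2])CCCC1.Clc1ccc([C:1]([OH:3])=[O:6])cc1`. As drawn, from left to right, this step is an oxidation of a sulfoxide to a sulfone by a peracid.

The sulfoxide is `O=[S:7]1CCCC1`: a saturated five-membered ring of one sulfur atom and four carbon atoms, with one oxygen doubly bonded to the sulfur. Its reacting atom is S7. As drawn, S7 bears that unlabelled oxygen and two ring methylene carbons. Each of those carbons bears two hydrogens and no further group. The unlabelled oxygen stays on S7 from one end of the step to the other.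

The peracid is `[O:3]=[C:1]([O:6][OH:2])c1ccc(Cl)cc1`. Its benzene ring carries a chlorine atom and, at the opposite position, the peracid group. C1 is the carbonyl carbon: it is joined to the benzene ring, to O3 by a double bond and to O6 by a single bond. O6 is joined to O2, and O2 carries H2, the one hydrogen of the group. The chain out from the benzene ring thus runs C1, O6, O2, H2, with O3 as a side arm on C1.

Now the changes. Two bonds form and two break. S7-O2 forms, and O2 becomes the second oxygen on the sulfur. O2-O6 breaks, and with it the peroxide link is lost. O2-H2 breaks and H2-O3 forms, which carries the hydrogen from O2 over to O3. O2 stands in three of these four bonds, and H2 in two. In the drawing, C1-O3 drops to a single bond and O6-C1 rises to a double bond.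

The right side holds the sulfone `O=[S:7]1(=[O:2])CCCC1`, in which S7 bears two oxygens and the two ring carbons, and the carboxylic acid `[O:6]=[C:1]([OH:3])c1ccc(Cl)cc1`, in which C1 bears the hydroxyl oxygen O3, the carbonyl oxygen O6 and the chlorinated benzene ring.

At B3LYP-D3(BJ)/def2-SVP in the gas phase: electronic energies, counted from the complex of the two partners; a bond's progress is the share made of its change in Wiberg bond order between the path's two ends. The barrier comes to 11.7 kcal/mol, the reaction energy to -64.6 kcal/mol. The saddle point has S7-O2 at 2.13 Å (bond order 0.33), H2-O3 at 1.69 Å (bond order 0.13), O2-H2 at 1.00 Å (bond order 0.73) and O2-O6 at 1.78 Å (bond order 0.53). At the saddle point the four forming and breaking bonds have come 22% of their way on the mean; its class, 47 steps computed alike, has a median of 24%, with eight of ten from 21% to 26%: this step lies at the lower edge of that span, within a point of its end. These steps split at their median reaction energy, -64.1 kcal/mol: the more downhill half has its saddle points at a median of 23%, the other half at 25%: 2 points apart, the more downhill half the less far along, but step by step the tie is weak (a correlation of +0.46 between reaction energy and progress; under +0.50): in this class the two halves do not part clearly; this step is of the more downhill half. Three classes, computed alike and ordered by their median reaction energies, each with that median and, behind it, the median of how far the bonds have come at its saddle points: this step's own class, 47 steps: -64.1 kcal/mol, 24%; 176 steps of the kind a six-electron ring closure of a dienylketene to a cyclohexa-2,4-dienone: -29.4 kcal/mol, 26%; 35 steps of the kind a 1,3-dipolar cycloaddition of a nitrone to a carbonyl group: -6.6 kcal/mol, 47%. A next step of this step's class has 3 points to allow for around the class's median: eight of ten or more of its steps keep within that. Oxidised sulfur needs a larger basis than def2-SVP. On the same geometries the more reliable ωB97M-V/def2-TZVP gives this step a reaction energy of -79.4 kcal/mol. At ωB97M-V/def2-TZVP the median reaction energy for this step's class would be about -78 kcal/mol in place of -64.1 kcal/mol.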